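Which bonds change in the step `CC[O:8][C@:6]1(CCC(C)C)[N:2]=[N:9]1>>CC[O:8][C:6]CCC(C)C.[N:2]#[N:9]`, how far does its energy balance shift between two calculations, and what margin belongs to a further step of its class?

C6-N2 and C6-N9 have to break, and no bond forms between atoms that stand apart on the left. The step drawn here, read from left to right, is a loss of dinitrogen from a diazirine to a carbene. The one molecule on the left, `CC[O:8][C:6]1(CCC(C)C)[N:2]=[N:9]1`, is a three-membered ring of C6, N2 and N9. C6 is the only carbon of the ring and holds four single bonds: to N2, to N9, to O8 and to the end methylene of the chain. O8 carries an ethyl group. The chain is an isopentyl group: two methylene units, then a carbon bearing two methyl groups. N2 and N9 bear no hydrogen and no other substituent, and N2-N9 is drawn as a double bond in the ring. The right side holds two molecules. One is dinitrogen, `[N:2]#[N:9]`, in which N2-N9 is drawn as a triple bond. The other is the carbene `CC[O:8][C:6]CCC(C)C`, in which C6 has two bonds, one to O8 and one to the chain, and carries no drawn charge. Neither product holds a ring.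

The geometries come from B3LYP-D3(BJ)/def2-SVP and stay the same at both levels; all energies are electronic energies in the gas phase; each reaction energy is taken between the separate, relaxed molecules of the two sides. For this step the calculation gives a reaction energy of 4.5 kcal/mol at B3LYP-D3(BJ)/def2-SVP and of -2.0 kcal/mol at ωB97M-V/def2-TZVP; that is a shift of -6.5 kcal/mol; the two levels give the reaction energy opposite signs. In this class, with 107 steps counted, shifts run from -6.8 kcal/mol to -5.3 kcal/mol in eight cases of ten, with a median of -6.2 kcal/mol; this step, one of those counted, lies inside that span. On a further step of the class, the reaction energy at ωB97M-V/def2-TZVP is estimated as the one at B3LYP-D3(BJ)/def2-SVP less 6.2 kcal/mol, usually to within 0.9 kcal/mol, as far as that span reaches from the median; what the margin covers is the shift's spread among the counted steps, not the error of either level. Applied to this step, the rule turns 4.5 kcal/mol into -1.7 kcal/mol (less 6.2 kcal/mol); the calculation at ωB97M-V/def2-TZVP has -2.0 kcal/mol, a gap of 0.3 kcal/mol, inside the margin.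

How often such an estimate holds was counted on some computed cases of the class; for further cases it may hold less often.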